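The step is drawn as `[Pd:5]<-1(<-[CH2:6]=[CH2:1]1)(<-[P:4](c1ccccc1)(C)C)([Br:2])[c:3]1cccc([C@]2(OC(c3ccc(Cl)cc3)=NO2)CC)c1>>[Pd:5]<-1<-2(<-[P:4](c3ccccc3)(C)C)([Br:2])[CH2:1][CH2:6][c:3]13[cH]2ccc(c3)[C@@]1(ON=C(O1)c1ccc(cc1)Cl)CC`. At the far end of the start, a chlorophenyl ring sits on a dioxazole ring, whose other ring carbon carries an ethyl group and a benzene ring; that benzene ring reaches the metal through C3, bonded to Pd5, which also holds ethylene through C1 and C6. The ligands on Pd5 at the start include dimethylphenylphosphine and bromide. What happens here is the shift of an aryl carbon from palladium to a bound alkene. As drawn, C3-C6 forms, Pd5-C6 breaks and Pd5-C3 loosens. At the end, C1 sits on Pd5 and C6 on C3, with C1-C6 between them, while the dioxazole ring and its ethyl group stay in place on the benzene ring. The source of energies and structures is a neural network potential, OrbMol v2. At the start C3 stands across Pd5 from Br2, at the end C1 from P4; forms with the ligands rearranged were left out. At the start the alkene already lies in the plane of the other ligands, and the cost of turning it from an upright form is not counted. At the end the ring that moved is held side-on by Pd5, through C3 and a neighbouring carbon, drawn as two arrows.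

The forecaster saw the structures, the type of step, the method and a remark on the start, but no number. The forecaster took the metal for a neutral square-planar palladium centre with the alkene already beside C3, and it saw no need for any rearrangement before the aryl group moved onto C6 while C1 tightened its hold on Pd5. It reasoned that firmly held bromide left the neutral metal less electrophilic than a cationic one, holding the alkene less tightly but activating it less, and it looked for a middling climb, above that of a cationic analogue. The phosphine opposite the alkene seemed to loosen the alkene's hold and lift the start a little, yet its compact size added little crowding, and the remote meta substituent and the bare ethylene counted for little. In its view a carbon-carbon pi bond was traded for a sigma bond, while the vacated site was only partly repaid by side-on contact from the ipso and ortho ring carbons, which made the step clearly downhill, though less so than with a full ligand in that site. It pictured the saddle point as a tight four-centre arrangement, with the aryl ring tilted out of the plane yet still strongly attached and Pd5-C3 stretched only a little.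

The computed path begins at the forming bond. At the saddle point C3-C6 measures 1.96 Å; it is 2.71 Å in the reactant form and 1.52 Å in the product form. For C3-C6 in the transition state the forecast was 2.00 Å, 0.04 Å too long. Pd5-C3 is 2.01 Å in the reactant form and 2.12 Å at the transition state. On Pd5-C3 at the saddle the forecaster said 2.10 Å, which is 0.02 Å too short. At the transition state Pd5-C6 is 2.33 Å; it is 2.35 Å in the reactant form and 2.70 Å in the product form. C1-C6 reads 1.43 Å in the transition state, against 1.35 Å in the reactant form and 1.52 Å in the product form. Pd5-C1 passes from 2.07 Å in the transition state to 2.03 Å in the product form. The angle C3-Pd5-C1 is 110° in the reactant form and 89° at the saddle point. Pd5-P4 goes from 2.27 Å in the reactant form to 2.34 Å at the saddle and to 2.42 Å in the product form. Pd5-Br2 reads 2.47 Å in the transition state, against 2.54 Å in the reactant form and 2.44 Å in the product form. OrbMol v2 approximates ωB97M-V/def2-TZVPD, and a small network trained at this level on like steps corrected the electronic energies. The energies of the step come next. The measure is gas-phase electronic energy, from the first minimum. The reactant form meets a climb of 14.6 kcal/mol to the saddle point. The barrier rests on one initial conformer. For the barrier the forecast came to 20.0 kcal/mol, 5.4 kcal/mol too high. The step ends 6.9 kcal/mol below its start. For end minus start the forecast stood at -14.0 kcal/mol, 7.1 kcal/mol too low. The product form faces a return barrier of 21.5 kcal/mol.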